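Ethylthio member: `O=c1o[cH:8][cH:7][cH:3][cH:4]1.CCS[CH:6]=[CH2:9]>>CCS[C@H:6]1[C@H:8]2OC(=O)[C@H:4]([CH:3]=[CH:7]2)[CH2:9]1`. Cyclopropyl member: `O=c1o[cH:8][cH:7][cH:3][cH:4]1.C1CC1[CH:6]=[CH2:9]>>O=C1O[C@H:8]2[CH:7]=[CH:3][C@@H:4]1[CH2:9][C@H:6]2C1CC1`. Each of the two reactions drawn here, read from left to right, is a Diels-Alder reaction of a 2-pyrone with an alkene.

Same in both: the pyrone ring, which holds the ring oxygen, the carbonyl carbon and the carbons C8, C7, C3, C4, running in that order from the oxygen round to the carbonyl carbon. As drawn, C7-C8 and C4-C3 are its two carbon-carbon double bonds, and a single bond, C3-C7, joins them. Also the same: the partner's alkene, C9-C6, with C9 as a bare methylene end.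

Two bonds form in both reactions, C4-C9 and C8-C6, and no bond breaks. C7-C8, C4-C3 and C9-C6 each drop to a single bond, and C3-C7 rises to a double bond.

The one thing changed is the group on C6. The ethylthio member has an ethylthio group there, attached through sulfur; the cyclopropyl member has a three-membered carbon ring, attached through one of its carbons. Either way the group sits directly on a reacting atom, one that gains a bond.

Each product is a bicyclic lactone with bridgeheads C8 and C4, linked by three two-atom bridges: C7 and C3, now the alkene; the ring oxygen and the carbonyl carbon; and C6 and C9.

All barriers here are electronic energies from one level, B3LYP-D3(BJ)/def2-SVP; both media are asked on one set of geometries, optimised in the gas phase; both members' barriers are counted from the separated molecules; two barriers that lie 1.0 kcal/mol or less apart count as too close to call. The barriers in the gas phase are 18.1 kcal/mol for the ethylthio member and 17.6 kcal/mol for the cyclopropyl member; the gap, 0.5 kcal/mol, is too close to call. In a conductor-like polarizable continuum model of acetonitrile the calculation gives 19.5 kcal/mol for the ethylthio member and 18.3 kcal/mol for the cyclopropyl member; the gap is 1.2 kcal/mol, and the lower barrier is the cyclopropyl member's. Going from the gas phase to the conductor-like model of acetonitrile, the barrier of the ethylthio member moves by +1.4 kcal/mol, that of the cyclopropyl member by +0.7 kcal/mol; the gap, the cyclopropyl member's barrier less the ethylthio member's, goes from -0.5 kcal/mol to -1.2 kcal/mol: a move of 0.7 kcal/mol. Among 178 counted pairs that 125 reactions of the class form, the sizes of the moves have these medians: 0.6 kcal/mol for a barrier, 0.7 kcal/mol for a gap; for eight of ten gaps the move is 1.2 kcal/mol or less; of the 128 pairs whose gap is called in the gas phase, the order is kept in the conductor-like model of acetonitrile by 111, turned round by none and too close to call for 17; this pair is one of those counted. If a further pair of this class is in question, carry the gap over from the gas phase to the conductor-like model of acetonitrile unchanged and allow 1.2 kcal/mol, which covers eight cases of ten; against a gap's 0.7 kcal/mol, a barrier's own median move is 0.6 kcal/mol: no more; these numbers leave aside how near the continuum model comes to the truth. For this pair the gap's move is 0.7 kcal/mol: within the 1.2 kcal/mol of eight in ten; in the gas phase the two are too close to call; in the conductor-like model of acetonitrile the cyclopropyl member has the lower barrier.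

How often such an estimate holds was counted on some computed cases of the class; for further cases it may hold less often.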